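Two reactions, one change. I start with what is drawn. One diene is `[CH2:3]=[CH:6][C:4](=[CH2:5])C`, the other is `[CH2:3]=[CH:6][C:4](=[CH2:5])C(F)(F)F`, and each meets the dienophile `CN1C(=O)[CH:2]=[CH:8]C1=O`. The methyl group of one member and the trifluoromethyl group of the other sit on C4. I trace the labels. C5-C8 forms at one end and C3-C2 forms at the other. C4 forms no new bond of its own. C4 is joined to C5, an atom that does form one, and to C6. C3 hangs on C6. The group therefore stands on an inner diene carbon, next to a reacting terminus. C4-C5 drops to a single bond and C6-C4 rises to a double bond. C3-C6 and C2-C8 drop to single bonds. C2, C3, C6, C4, C5 and C8 make up the new ring of six atoms. Both members go by the exo path.

Now the electronic side of the change. The forecaster reasoned that the strongly electron-poor dienophile would make the rate hang on how well the diene donates. It reasoned that the methyl group would raise the diene's occupied orbital and make a better partner. The forecaster expected the trifluoromethyl group to do the opposite and leave two electron-poor partners in a sluggish match. The forecaster concluded that the methyl member would have the lower barrier. It judged that the gap would be moderate.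

Unless something else is named, an energy here is an electronic energy at ωB97M-V/def2-TZVP on geometries from B3LYP-D3(BJ)/def2-SVP in the gas phase, and a barrier is counted from the separated molecules. The blind forecast that the methyl member would have the lower barrier does not hold: the barrier in electronic energy above the separated molecules at ωB97M-V/def2-TZVP//B3LYP-D3(BJ)/def2-SVP in the gas phase for the methyl member, 15.4 kcal/mol, is higher than that for the trifluoromethyl member, 13.9 kcal/mol. On the size of the gap, the blind forecast of 3.0 kcal/mol for the gap by which the methyl member would lie below the other, both barriers taken in electronic energy above the separated molecules at ωB97M-V/def2-TZVP//B3LYP-D3(BJ)/def2-SVP in the gas phase, came out 4.5 kcal/mol too large.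

I fix the difference between the members before going on. The barrier in electronic energy above the separated molecules at ωB97M-V/def2-TZVP//B3LYP-D3(BJ)/def2-SVP in the gas phase of the trifluoromethyl member lies 1.5 kcal/mol below that of the methyl member.

Now I look at each transition state. The group stands next to C5. The bond I ask about is C5-C8, and I set C3-C2 beside it. How far has each come? Bond orders are Wiberg bond orders in the IAO basis and charges are IAO charges, at B3LYP-D3(BJ)/def2-SVP. C5-C8 and C3-C2 are about equally far along at the transition state of the methyl member. At the transition state of the trifluoromethyl member, C5-C8 and C3-C2 are about equally far along.

Where on the path do these saddle points stand? The transition state is early in both members.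

I check the remaining quantities at the saddle point, member against member. The two members are about the same in the mean share of their change in bond order that the two forming bonds have made, the charge on C3, the charge on C5, the charge on C2, the charge on C8 and the synchronicity, all at the transition state.

Where does the step end? For the two products, the reaction energy in electronic energy between the separate, relaxed molecules of the two sides at ωB97M-V/def2-TZVP//B3LYP-D3(BJ)/def2-SVP in the gas phase for the methyl member, -49.9 kcal/mol, is higher than that for the trifluoromethyl member, -52.1 kcal/mol.

I take one further look at the barriers, with the method of the geometries. There, the barrier in electronic energy above the separated molecules at B3LYP-D3(BJ)/def2-SVP in the gas phase for the methyl member, 8.8 kcal/mol, is higher than that for the trifluoromethyl member, 7.1 kcal/mol.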